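`COC[C:8]1=[CH:5][C:3](=O)[C@@H:2]1[Si](C)(C)C>>COC/[C:8]([CH:5]=[C:3]=O)=[CH:2]\[Si](C)(C)C`

`C[Si](C)(C)[C@@H:2]1[C:3](=O)[CH:5]=[C:8]1C1CC1>>C[Si](C)(C)/[CH:2]=[C:8](\C1CC1)[CH:5]=[C:3]=O`

The two reactions shown share their class: either one, taken from left to right as drawn, is an electrocyclic ring opening of a cyclobutenone to a vinylketene.

One group separates the two structures: the methoxymethyl member carries a methoxymethyl group on C8, and the cyclopropyl member carries a cyclopropyl group on that atom. The left-hand side of each reaction is a four-membered ring, a cyclobutenone. Its ring atoms are C2, C3, C5 and C8: C3 is the carbonyl carbon, and C2 bears a hydrogen and a trimethylsilyl group. The right-hand side of each reaction is an open chain, a vinylketene, with the carbonyl oxygen still on C3 and the trimethylsilyl group still on C2. The bond changes are the same in both members. C3-C2 breaks, and the ring is gone. C3-C5 rises to a double bond. C8-C2 rises to a double bond. C5-C8 drops to a single bond. The changed group stands on C8 on both sides, and so on an atom whose bonds change. C8 is also the neighbour of C2, one end of the broken bond. The group is bonded to C8 through a methylene carbon in the methoxymethyl member, with its ether oxygen further off, and through a carbon of its ring in the cyclopropyl member.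

Either member's reaction energy is a difference between the reactant and the product, each at its lowest located minimum: right-hand side less left-hand side; at neither level is a structure relaxed again: reactants and products stand as optimised at B3LYP-D3(BJ)/def2-SVP; only the level changes; the reaction energies stay electronic and in the gas phase; a difference of 1.0 kcal/mol or less is too close to call; above that, the lower reaction energy is the more negative or less positive one. At M06-2X/def2-TZVP the reaction energy of the methoxymethyl member is -4.9 kcal/mol and that of the cyclopropyl member 0.9 kcal/mol; the two differ by 5.8 kcal/mol, with the methoxymethyl member the lower. The reaction energies at ωB97M-V/def2-TZVP are -2.2 kcal/mol (the methoxymethyl member) and 2.9 kcal/mol (the cyclopropyl member); the two differ by 5.1 kcal/mol, with the methoxymethyl member the lower. Subtracting the methoxymethyl member's reaction energy from the cyclopropyl member's gives the energy of a formal exchange: the cyclopropyl member's reaction forwards, the methoxymethyl member's backwards. Between M06-2X/def2-TZVP and ωB97M-V/def2-TZVP the shifts in reaction energy are +2.7 kcal/mol for the methoxymethyl member, +2.0 kcal/mol for the cyclopropyl member; the difference was +5.8 kcal/mol and becomes +5.1 kcal/mol: a change of 0.7 kcal/mol. For this class the count runs over 350 pairs, which draw on 307 reactions: one reaction energy shifts by 2.4 kcal/mol and a pair's difference by 0.3 kcal/mol (median sizes); in eight pairs out of ten the difference changes by 0.6 kcal/mol at most; for the 247 pairs that can be ranked at M06-2X/def2-TZVP, the ranking at ωB97M-V/def2-TZVP is the same in 229, reversed in none and too close to call in 18; this pair was itself counted. On a further pair from this class, estimate the difference at ωB97M-V/def2-TZVP by the one at M06-2X/def2-TZVP; eight times out of ten the two lie within 0.6 kcal/mol; the ranking is kept in 229 of 247 ranked pairs; single reaction energies are shifted at least twice as much, 2.4 kcal/mol against 0.3 kcal/mol in the median; whether either level is right in itself, these counts do not say. This pair: a change of 0.7 kcal/mol in the difference, outside the 0.6 kcal/mol that covers eight pairs in ten; the ranking is the same both times: the methoxymethyl member lies lower at M06-2X/def2-TZVP and at ωB97M-V/def2-TZVP.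

How often such an estimate holds was counted on some computed cases of the class; for further cases it may hold less often.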